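`C[C:3]([CH3:7])=[CH:2]/[C:6](C)=[N:5]/c1ccccc1Cl>>C[C:3](=[CH2:7])/[CH:2]=[C:6](/C)[NH:5]c1ccccc1Cl`

`CCC/[N:5]=[C:6](\C)[CH:2]=[C:3](C)[CH3:7]>>CCC[NH:5]/[C:6](C)=[CH:2]\[C:3](C)=[CH2:7]`

As drawn, from left to right, either reaction is a [1,5] sigmatropic shift of hydrogen from a methyl group, cis to the imine carbon and facing the lone pair of nitrogen, to the nitrogen of a 1-azadiene, giving a dienamine.

The one change between the two structures is the group on N5: a 2-chlorophenyl ring in the 2-chlorophenyl member, a straight propyl chain in the propyl member. The rest of the drawing is common to both. In each member the reactant is an open-chain azadiene: N5 is doubly bonded to C6, C6 singly bonded to C2, and C2 doubly bonded to C3. C6 carries a methyl group. C3 carries two methyl groups, and one of them is C7, the carbon that holds H7. In both reactions H7-N5 forms and H7-C7 breaks, in the same step. C7-C3 rises to a double bond, C3-C2 drops to a single bond, C2-C6 rises to a double bond, and C6-N5 drops to a single bond. Note for later: N5 is the atom that gains H7, and the changed group sits directly on it, on an atom that gains a bond. In the 2-chlorophenyl member the chlorine stands on the ring carbon adjacent to the one bonded to N5. Each product is a dienamine: N5 carries the former H7, C6 and its group, and C7 is a methylene end.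

The zero of both barriers is the reactant at its lowest located minimum; every barrier below is computed at B3LYP-D3(BJ)/def2-SVP in the gas phase; a gap is called only where it is larger than 1.0 kcal/mol; the geometries come from B3LYP-D3(BJ)/def2-SVP for both kinds of energy, the harmonic frequencies from the same level; 298.15 K and 1 atm, ideal gas, are the conditions of the free energies.

In electronic energy the barrier is 25.7 kcal/mol for the 2-chlorophenyl member and 23.6 kcal/mol for the propyl member: the two lie 2.1 kcal/mol apart, and the propyl member has the lower barrier.

In free energy one finds a barrier of 23.7 kcal/mol for the 2-chlorophenyl member and of 22.3 kcal/mol for the propyl member: the two lie 1.4 kcal/mol apart, and the propyl member has the lower barrier.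

With the change of the kind of energy the 2-chlorophenyl member's barrier moves by -2.0 kcal/mol and the propyl member's by -1.3 kcal/mol; the propyl member's barrier less the 2-chlorophenyl member's makes a gap of -2.1 kcal/mol before the change and of -1.4 kcal/mol after, a move of 0.7 kcal/mol.

For the 188 pairs counted in this class, which 146 reactions make up, a barrier's move has a median size of 1.9 kcal/mol, a gap's move one of 0.3 kcal/mol, and eight of ten gaps move by no more than 0.7 kcal/mol; where the gap is called in electronic energy, in 106 pairs, the order holds in free energy in 91, turns in none and is too close to call in 15; the class's count takes in this pair too.

Where a further pair of the class comes in, the gap in electronic energy carries over to free energy as it is, within 0.7 kcal/mol in eight cases of ten; a barrier by itself moves by 1.9 kcal/mol in the median, at least twice as far as a gap (0.3 kcal/mol); none of these numbers says how accurate the harmonic treatment is.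

For this pair the gap's move is 0.7 kcal/mol: within the 0.7 kcal/mol that covers eight cases of ten; the propyl member has the lower barrier in electronic energy and in free energy alike: the order holds.

How often such an estimate holds was counted on some computed cases of the class; for further cases it may hold less often.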